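`CCC[C@H]1C[C@@H:7]2[C:1](=O)[O:8][C@H:3]1[CH:9]=[CH:5]2`

Two bonds have to break, C7-C1 and C3-O8, in `CCC[C@H]1C[C@@H:7]2[C:1](=O)[O:8][C@H:3]1[CH:9]=[CH:5]2>>O=[C:1]=[O:8].CCC[C@H]1C[CH:7]=[CH:5][CH:9]=[CH:3]1`.

The step drawn here, read from left to right, is a retro-Diels-Alder loss of carbon dioxide from the bicyclic adduct of a 2-pyrone and an alkene.

What is the starting molecule? It is a bicycle with C7 and C3 as bridgeheads, each carrying one hydrogen. Three two-atom bridges join them: C1 and O8 of the lactone, with C1 on C7 and O8 on C3; the alkene carbons C5 and C9, with C5 on C7 and C9 on C3; and two saturated carbons, a methylene on C7 and a carbon bearing the propyl group on C3. C1 also carries the carbonyl oxygen.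

What leaves? C1 and O8 depart as carbon dioxide, and O8-C1 rises to a double bond.

What remains? The six-membered carbocycle remains, now a cyclohexadiene: C7-C5 rises to a double bond, C9-C3 rises to a double bond, and C5-C9 drops to a single bond.

The level is B3LYP-D3(BJ)/def2-SVP throughout, and the kind of energy is electronic; a solvent model enters by single points alone, on the geometries optimised in the gas phase; every barrier is taken from the reactant at its lowest located minimum.

This step has a barrier of 29.5 kcal/mol in a conductor-like polarizable continuum model of acetonitrile and one of 29.9 kcal/mol in the SMD (solvation model based on density) continuum model of acetonitrile: a change of +0.4 kcal/mol.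

In the class as counted, 400 steps, the median shift of the barrier is +0.3 kcal/mol; eight of ten lie between +0.1 kcal/mol and +0.4 kcal/mol; this step is one of the counted; it lies at the upper edge of that span.

Where a further step of this class comes in, the estimate of the barrier in the SMD model of acetonitrile is the value in the conductor-like model of acetonitrile plus 0.3 kcal/mol, the margin being 0.2 kcal/mol, the span's greatest distance from the median; the margin is as wide as the shift scatters in the class and says nothing of a model's accuracy; the margin of this class is larger than half of its median shift (0.2 kcal/mol against 0.3 kcal/mol): in eight of ten counted steps the barrier shifts the same way, by +0.1 kcal/mol at one end and +0.4 kcal/mol at the other.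

Taking this step as the case, 29.5 kcal/mol plus 0.3 kcal/mol is 29.8 kcal/mol; in the SMD model of acetonitrile the calculation finds 29.9 kcal/mol, a distance of 0.1 kcal/mol, inside the margin; without the 0.3 kcal/mol of the rule the gap is 0.4 kcal/mol.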